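The groups around the reacting atoms are the first thing I look at in `CC(C)(C)[N:1]=[N+:3]=[N-:7].C/[CH:2]=[CH:8]/CO>>CC(C)(C)[N:1]1[N:3]=[N:7][C@H:2](C)[C@H:8]1CO`. On the azide, N1 carries the tert-butyl group, N3 stands in the middle of the chain with a formal plus charge, and N7 is the open end, with a formal minus charge and no group on it. On the alkene, C2 carries a methyl group and C8 carries a hydroxymethyl group, and each of these two carbons keeps one hydrogen. As drawn, from left to right, this step is a 1,3-dipolar cycloaddition of an azide to an alkene. Two bonds form in the drawing: N1-C8, which ties the nitrogen bearing the tert-butyl group to the carbon bearing the hydroxymethyl group, and N7-C2, which ties the open end of the azide to the carbon bearing the methyl group. C8-C2 drops to a single bond, and N1-N3 drops to a single bond. The product has a ring of five atoms: N1, N3, N7, C2 and C8.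

How high is the barrier to this step, and what is its reaction energy? A barrier is always a barrier at some level, so how far does the number differ from level to level? The saddle point and the minima on both sides were optimised at B3LYP-D3(BJ)/def2-SVP, and each other level is a single point on those geometries. Here the level is B3LYP-D3(BJ)/def2-SVP in the gas phase, energies are told in electronic energy and a barrier is measured from the separated molecules, save where something else is named. For the climb to the saddle point, the calculation gives a 14.5 kcal/mol barrier in electronic energy above the separated molecules at B3LYP-D3(BJ)/def2-SVP in the gas phase. The whole step comes out with a reaction energy of -27.6 kcal/mol in electronic energy between the separate, relaxed molecules of the two sides at B3LYP-D3(BJ)/def2-SVP in the gas phase.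

Next comes a single point that changes the basis set alone. The climb now stands at a 13.6 kcal/mol barrier in electronic energy above the separated molecules at B3LYP-D3(BJ)/6-31G(d)//B3LYP-D3(BJ)/def2-SVP in the gas phase. For the whole step, the same single point yields a reaction energy of -28.8 kcal/mol in electronic energy between the separate, relaxed molecules of the two sides at B3LYP-D3(BJ)/6-31G(d)//B3LYP-D3(BJ)/def2-SVP in the gas phase. Set against B3LYP-D3(BJ)/def2-SVP, B3LYP-D3(BJ)/6-31G(d)//B3LYP-D3(BJ)/def2-SVP moves the barrier, counted from the separated molecules, by 0.9 kcal/mol: the two values count as about the same; both barriers are in electronic energy in the gas phase.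

The remaining single point uses another functional and another basis set on those same structures. Here the computed climb is a 23.5 kcal/mol barrier in electronic energy above the separated molecules at ωB97X-D/def2-TZVP//B3LYP-D3(BJ)/def2-SVP in the gas phase. Beside it stands a reaction energy of -28.1 kcal/mol in electronic energy between the separate, relaxed molecules of the two sides at ωB97X-D/def2-TZVP//B3LYP-D3(BJ)/def2-SVP in the gas phase. Set against B3LYP-D3(BJ)/def2-SVP, ωB97X-D/def2-TZVP//B3LYP-D3(BJ)/def2-SVP raises the barrier, counted from the separated molecules, by 9.0 kcal/mol; both barriers are in electronic energy in the gas phase.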